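In `C[C@H:2](C1CC1)/[CH:3]=[CH:7]\[CH:5]=[CH2:1]>>C/[C:2](C1CC1)=[CH:3]/[CH:7]=[CH:5]\[CH3:1]`, H2-C1 forms and H2-C2 breaks. The step drawn here, read from left to right, is a [1,5]-sigmatropic hydrogen shift. The reactant, `[CH2:1]=[CH:5]/[CH:7]=[CH:3]\[C@H:2](C)C1CC1`, is a hydrocarbon with an open-chain conjugated diene. The diene runs from C3 through C7 and C5 to the terminal methylene carbon C1, with double bonds between C3 and C7 and between C5 and C1, and a single bond between C7 and C5. C3, C7 and C5 each bear one hydrogen atom, and C1 bears two. The C3-C7 double bond is drawn cis, with C2 and C5 on the same side of it. C2 lies outside the diene, attached to C3. It is a saturated carbon and a stereocentre, and its four different substituents are H2, a methyl group, a cyclopropyl group and the dienyl chain. H2 therefore passes between the two ends of the five-carbon chain C2, C3, C7, C5, C1. Four further bonds change in the same step: C2-C3 rises to a double bond and C7-C5 rises to a double bond; C3-C7 drops to a single bond and C5-C1 drops to a single bond. The methyl group and the three-membered ring of the cyclopropyl group remain on C2 as drawn. In the product, `[CH3:1]/[CH:5]=[CH:7]\[CH:3]=[C:2](\C)C1CC1`, the new diene has its double bonds at C2-C3 and C7-C5. C1 is now a methyl group on C5 that carries the former H2, and C2 is an alkene carbon and no longer a stereocentre. The new C7-C5 double bond is drawn cis, with C3 and C1 on the same side, and the cyclopropyl group on C2 stands on the same side of the C2-C3 double bond as C7. Gas phase, electronic energies, barriers from the reactant at its lowest located minimum; the geometries come from B3LYP-D3(BJ)/def2-SVP. At B3LYP-D3(BJ)/def2-SVP this step's barrier is 34.3 kcal/mol, at B3LYP-D3(BJ)/def2-TZVP 36.1 kcal/mol: a move by +1.8 kcal/mol. In its class, 502 steps computed alike, the same change comes to +1.4 kcal/mol in the median and to between +0.7 kcal/mol and +1.9 kcal/mol in eight of ten: this step lies inside that span. For a next step of this class computed alike: add the class's median to the barrier at B3LYP-D3(BJ)/def2-SVP and allow for 0.7 kcal/mol: so near the sum came to the barrier at B3LYP-D3(BJ)/def2-TZVP in eight of ten or more of these steps. This step's own sum, 35.7 kcal/mol, misses its barrier at B3LYP-D3(BJ)/def2-TZVP by 0.4 kcal/mol: within the allowance.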